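The question is which bonds change in the step `COC(=O)[C:9](C)=[N+:7]=[N-:3].c1coc([C:2]#[N:6])n1>>COC(=O)[C@:9]1(C)[N:7]=[N:3][N:6]=[C:2]1c1ncco1`, and what barrier the calculation assigns to it.

C9 in `COC(=O)[C:9](C)=[N+:7]=[N-:3]` carries a methyl group and a methyl ester group and bears no hydrogen; it is the carbon end of the diazo unit C9, N7, N3, with the formal positive charge on N7 and the formal negative charge on N3. C2 in `c1coc([C:2]#[N:6])n1` is the carbon of the cyano group, and N6 is the nitrogen at its other end. C2 is attached to the ring carbon that lies between the oxygen and the nitrogen of an oxazole ring.

As drawn, from left to right, this step is a 1,3-dipolar cycloaddition of a diazo compound to a nitrile.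

Two bonds form, and each joins one molecule to the other. The diazo carbon C9 bonds to the cyano carbon C2 in the new bond C9-C2. The terminal diazo nitrogen N3 bonds to the cyano nitrogen N6 in the new bond N3-N6. C9-N7, a double bond as drawn in the diazo unit, drops to a single bond. C2-N6, a triple bond as drawn, is a double bond in the product. No atom leaves, and the two molecules end as one.

What is new in `COC(=O)[C@:9]1(C)[N:7]=[N:3][N:6]=[C:2]1c1ncco1` is a five-membered ring of three nitrogens and two carbons. C9 now bears four single bonds, to the methyl group, the ester group, N7 and C2, and it is drawn with one configuration. C2 bears the oxazole ring. The formal charges of the diazo unit are gone.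

The geometries come from B3LYP-D3(BJ)/def2-SVP; the barriers, electronic energies in the gas phase, count from the separated molecules.

15.9 kcal/mol at B3LYP-D3(BJ)/def2-SVP, 18.8 kcal/mol at ωB97M-V/def2-TZVP: this step's barrier moves by +2.9 kcal/mol between the two.

Its class, 44 steps computed alike, has a median of +3.5 kcal/mol for that change, with eight of ten from +2.9 kcal/mol to +6.3 kcal/mol: this step lies at the lower edge of that span.

In eight of ten or more of these steps the class's median, added to the barrier at B3LYP-D3(BJ)/def2-SVP, gave the barrier at ωB97M-V/def2-TZVP to within 2.8 kcal/mol: on a next step of the class computed alike allow for that much.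

This step's own sum, 19.4 kcal/mol, misses its barrier at ωB97M-V/def2-TZVP by 0.6 kcal/mol: within the allowance; taken as it is, the barrier at B3LYP-D3(BJ)/def2-SVP misses that at ωB97M-V/def2-TZVP by 2.9 kcal/mol; this step is one of the 44 steps counted.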